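`CC[O-:3].C[S+:4](C)[CH2:8]C1CC1`

The structures as drawn already say a good deal about the reacting centres. The oxygen O3 belongs to an ethyl group and carries a formal negative charge. The sulfur S4 carries a formal positive charge and bears three carbon groups: two methyl groups and the methylene carbon C8. That carbon is primary, and its other carbon neighbour belongs to a cyclopropyl ring, a ring of three carbon atoms.

The step is written `CC[O-:3].C[S+:4](C)[CH2:8]C1CC1>>CC[O:3][CH2:8]C1CC1.C[S:4]C`.

As drawn, from left to right, this step is a bimolecular nucleophilic substitution at an onium salt by an anion.

The bond O3-C8 forms and the bond C8-S4 breaks. An anion and a cation enter on the left, and two neutral molecules stand on the right, an ether and dimethyl sulfide. Two questions can now be put to the structures: how high is the barrier, and where do the products lie?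

The forecaster thought the cyclopropyl ring compact enough to leave C8 open to attack. The forecaster judged the positively charged sulfonium to be an excellent leaving group. A strong nucleophile at such a carbon should make the climb easy. Attraction between the oppositely charged ions should add to this even in a polar continuum. On the energy of reaction, the forecaster argued that the continuum would stabilise the separated ions and take away the driving force of charge neutralisation. It reasoned that the preference for a carbon-oxygen bond and a neutral sulfide should still make the step release energy.

Unless the sentence names something else, read every energy as electronic energy at ωB97M-V/def2-TZVP on geometries from B3LYP-D3(BJ)/ma-def2-SVP (with p functions on hydrogen) in a conductor-like polarizable continuum model of acetonitrile and every barrier as measured from the separated molecules; the geometries were optimised in that medium too.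

The calculation gives a barrier of 8.3 kcal/mol above the separated molecules, in electronic energy at ωB97M-V/def2-TZVP//B3LYP-D3(BJ)/ma-def2-SVP (with p functions on hydrogen) in a conductor-like polarizable continuum model of acetonitrile. On the height of the climb, the blind forecast of 12.0 kcal/mol for the barrier in electronic energy above the separated molecules at ωB97M-V/def2-TZVP//B3LYP-D3(BJ)/ma-def2-SVP (with p functions on hydrogen) in a conductor-like polarizable continuum model of acetonitrile proved 3.7 kcal/mol too high.

This is one of several numbers that belong to the same saddle point. Zero-point energy comes in next, with a barrier of 8.2 kcal/mol above the separated molecules, in electronic energy with zero-point energy at ωB97M-V/def2-TZVP//B3LYP-D3(BJ)/ma-def2-SVP (with p functions on hydrogen) in a conductor-like polarizable continuum model of acetonitrile. Enthalpy is the following kind, and here the saddle point stands at a barrier of 8.5 kcal/mol above the separated molecules, in enthalpy at ωB97M-V/def2-TZVP//B3LYP-D3(BJ)/ma-def2-SVP (with p functions on hydrogen) in a conductor-like polarizable continuum model of acetonitrile. Free energy comes next, and the calculation arrives at a barrier of 18.8 kcal/mol above the separated molecules, in free energy (harmonic, 1 atm) at ωB97M-V/def2-TZVP//B3LYP-D3(BJ)/ma-def2-SVP (with p functions on hydrogen) in a conductor-like polarizable continuum model of acetonitrile. A different treatment of the soft vibrations yields a barrier of 19.8 kcal/mol above the separated molecules, in free energy (low modes after Grimme, 1 atm) at ωB97M-V/def2-TZVP//B3LYP-D3(BJ)/ma-def2-SVP (with p functions on hydrogen) in a conductor-like polarizable continuum model of acetonitrile.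

The standard state of a free energy is the reference concentration or pressure at which each species is taken to be present. Changing that reference gives a barrier of 16.9 kcal/mol above the separated molecules, in free energy (harmonic, 1 M) at ωB97M-V/def2-TZVP//B3LYP-D3(BJ)/ma-def2-SVP (with p functions on hydrogen) in a conductor-like polarizable continuum model of acetonitrile. The corresponding value with the other vibrational treatment is a barrier of 17.9 kcal/mol above the separated molecules, in free energy (low modes after Grimme, 1 M) at ωB97M-V/def2-TZVP//B3LYP-D3(BJ)/ma-def2-SVP (with p functions on hydrogen) in a conductor-like polarizable continuum model of acetonitrile.

As for the method, keeping the structures of the saddle point and of the minima on both sides as B3LYP-D3(BJ)/ma-def2-SVP (with p functions on hydrogen) gave them, the barrier in electronic energy above the separated molecules in a conductor-like polarizable continuum model of acetonitrile is 6.1 kcal/mol at B3LYP-D3(BJ)/ma-def2-SVP (with p functions on hydrogen), 4.8 kcal/mol at B3LYP-D3(BJ)/def2-TZVP, 7.4 kcal/mol at PBE0-D3(BJ)/def2-TZVP, 9.3 kcal/mol at ωB97X-D/def2-TZVP and 8.3 kcal/mol at ωB97M-V/def2-TZVP.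

The step ends with a reaction energy that comes to -35.7 kcal/mol between the minima at the two ends of the path, in electronic energy at ωB97M-V/def2-TZVP//B3LYP-D3(BJ)/ma-def2-SVP (with p functions on hydrogen) in a conductor-like polarizable continuum model of acetonitrile. It also shows a reaction energy that comes to -35.4 kcal/mol between the minima at the two ends of the path, in electronic energy at B3LYP-D3(BJ)/ma-def2-SVP (with p functions on hydrogen) in a conductor-like polarizable continuum model of acetonitrile. The calculation adds a reaction energy that comes to -46.2 kcal/mol between the separate, relaxed molecules of the two sides, in electronic energy at ωB97M-V/def2-TZVP//B3LYP-D3(BJ)/ma-def2-SVP (with p functions on hydrogen) in a conductor-like polarizable continuum model of acetonitrile. The blind forecast of -35.0 kcal/mol for the reaction energy in electronic energy between the separate, relaxed molecules of the two sides at ωB97M-V/def2-TZVP//B3LYP-D3(BJ)/ma-def2-SVP (with p functions on hydrogen) in a conductor-like polarizable continuum model of acetonitrile proved 11.2 kcal/mol too high.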